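Let's begin with what the forecaster could see, and what it could not. It had the structures, the bonds that change, the level and the medium. It had no energy and no distance. You get the same view now: `C(C[NH2+:1][C@@](OC)([C@@H]1N2[C@@H](SC[C@H]2SC1)CS)[O-:7])C.c1cc[c:10](=[O:9])[nH:6]c1>>C1S[C@@H](CS)N2[C@@H]1SC[C@@H]2[C@]([NH:1]CCC)([OH:7])OC.[c:10]1([OH:9])cccc[n:6]1`

As drawn, the step is a proton relay by way of 2-pyridone which converts a zwitterionic tetrahedral adduct into the neutral form.

What can you read off the drawing? One carbon of the substrate bears N1, O7, a methoxy group and a ring carbon. N1 also bears a propyl group, H1 and a formal positive charge, and O7 bears a formal negative charge. In the pyridone, N6 bears H6, and O9 is doubly bonded to C10 as drawn. In the products O7 bears the former H6, O9 bears the former H1, and neither N1 nor O7 bears a formal charge. Two bonds form, O7-H6 and H1-O9, and two break, N1-H1 and N6-H6.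

How would you get from there to an energy? The forecaster reasoned that a charge-separated adduct in the gas phase should be very high in energy. It argued that neutralising the charges should release much of that energy. The forecaster concluded that the reactant well should be shallow. The forecaster guessed its barrier from that shallow well.

And the bonds to hydrogen? The forecaster expected both transfers in one concerted but asynchronous event. It reasoned that the alkoxide should be the stronger driving partner, so N6-H6 should be clearly stretched at the transition state. The forecaster expected N1-H1 to be stretched only modestly, since the ammonium proton should respond once negative charge gathers on O9.

Now for the calculation.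

A neural network potential named OrbMol v2 produced both geometries and energies. The measure is gas-phase free energy (Grimme's treatment of low modes, 298 K, 1 atm), from the reactant-side minimum; at the reactant end the molecules lie together as a single complex.

What does the step give overall? The computed figure is a -3.7 kcal/mol reaction energy, from one end of the path to the other, the products lying together as one complex.

And how high is the barrier? The calculation shows a 1.0 kcal/mol barrier. The blind forecast of 2.5 kcal/mol for the barrier turned out 1.5 kcal/mol too high. The start is one located arrangement of the partners, in one conformer, which need not be the lowest.

What about the bonds that form? H1-O9 at the transition state, 1.52 Å, is longer than O7-H6, 1.15 Å. On the product side you find O7-H6 at 0.99 Å at the end of the path and an H1-O9 distance of 1.00 Å at the end of the path.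

Bond orders are of Wiberg's kind, from GFN2-xTB. The computed saddle point has an O7-H6 bond order of 0.50 in the transition structure and an H1-O9 bond order of 0.18. For the two bonds that break, the same structure has an N1-H1 bond order of 0.71 and an N6-H6 bond order of 0.37. In the pyridone, C10 and O9 show an O9-C10 bond order of 1.39.

Which distances remain? Take the proton on N1, where the computed structures give N1-H1 at 1.04 Å at the path's reactant end and an N1-H1 distance of 1.09 Å at the transition state. The guess of 1.10 Å for N1-H1 turned out 0.01 Å too long.

Now turn to the proton on the pyridone nitrogen, with N6-H6 at 1.05 Å at the start of the path and an N6-H6 distance of 1.34 Å in the transition state. The guess of 1.25 Å for N6-H6 came out 0.09 Å too short. The potential stands in for ωB97M-V with def2-TZVPD. One shift fitted to DFT on like steps lowered the energy of the saddle point by three tenths of a kcal/mol.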